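How far along its path does the saddle point of this step lie, and does that place go with the reaction energy, within its class and from class to class?

Let us begin at the reactant end of the path, before any bond has started to change. The whole step, as drawn, is `CC(=O)O[C:7]1=[CH:1][CH2:6][O:2][C:5](=O)[CH2:3]1>>CC(=O)O[C:7]([CH:1]=[CH2:6])=[CH2:3].O=[C:5]=[O:2]`. The step drawn here, read from left to right, is a retro-hetero-Diels-Alder loss of carbon dioxide from a 3,6-dihydro-2-pyranone to a diene.

Now take the reactant, `CC(=O)O[C:7]1=[CH:1][CH2:6][O:2][C:5](=O)[CH2:3]1`, and read it atom by atom. It holds one six-membered ring. Walk round that ring from C7: a double bond joins C7 to C1, a single bond joins C1 to the methylene carbon C6, C6 is joined to the ring oxygen O2, O2 to the carbonyl carbon C5, C5 to the methylene carbon C3, and C3 closes the ring at C7.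

Next, see what each of these atoms carries. C7 bears an acetoxy group, attached through its ester oxygen, and no hydrogen. C1 bears one hydrogen. C3 and C6 bear two hydrogens each. C5 bears a carbonyl oxygen outside the ring, which gives C5 two oxygen neighbours. C3 stands between C5 and C7, and C6 stands between C1 and O2.

Now the changes. Two bonds break: C3-C5 and C6-O2. On one side of the ring, O2-C5 alone stands between those two bonds; on the other side stand C3-C7, C7-C1 and C1-C6. Cutting both divides the ring into two molecules, and no new bond forms between atoms that were apart. Every hydrogen stays on its carbon.

One molecule holds C5, O2 and the carbonyl oxygen. In it, O2-C5 rises to a double bond. C5 then has a double bond to each oxygen, and that molecule is carbon dioxide, `O=C=O`.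

The other molecule holds the four-carbon chain C3, C7, C1, C6. In it, C3-C7 rises to a double bond, C7-C1 drops to a single bond, and C1-C6 rises to a double bond. C3 and C6 become the methylene ends of the diene, `CC(=O)O[C:7]([CH:1]=[CH2:6])=[CH2:3]`. The acetoxy group stays on C7, now an inner carbon of that diene, and none of its own bonds is among those that change.

How far a bond has come means the share that it has made of its change in Wiberg bond order between the path's two ends; energies are electronic, at B3LYP-D3(BJ)/def2-SVP, in the gas phase, counted from the minimum at the reactant end of the path. 38.0 kcal/mol is the barrier, -0.7 kcal/mol the reaction energy. The saddle point in numbers: C3-C5 1.74 Å (bond order 0.64) and C6-O2 2.21 Å (bond order 0.27). At the saddle point the two breaking bonds have come 52% of their way on the mean; its class, 409 steps computed alike, has a median of 53%, with eight of ten from 50% to 56%: this step lies inside that span. Halved at the median of their reaction energies, -0.4 kcal/mol, these steps show a median of 53% at the saddle points of the half with the lower reaction energies and of 54% in the other half: within a point of each other: in this class the two halves do not part; this step is of the half with the lower reaction energies. Over 87 classes computed alike the classes' saddle points lie at a median of 27% in the most downhill third of the classes, by their median reaction energies (-107.9 kcal/mol to -31.5 kcal/mol), of 39% in the middle third and of 51% in the third at the uphill end (-9.5 kcal/mol to +39.7 kcal/mol); this step's class, at -0.4 kcal/mol, stands in the last third; for related steps textbooks know this direction, the more downhill the earlier the saddle point, as the Hammond postulate. In 0 of every 100 steps of this step's class the bond that stands in C3-C5's place is further along at the saddle point than the one in C6-O2's, in 100 the other way round; in 0 the two are level or no call can be made; in this step C6-O2 is the further along. Within 3 points of the median of this step's class: there lie eight of ten or more of its steps, and so much a next step of the class has to allow for.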